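`CC(C)/[CH:3]=[S+:1]/[O-:5].C[C:2]#[CH:7]>>CC(C)[C@H:3]1[S:1][O:5][C:2](C)=[CH:7]1`

`Clc1ccc(/[CH:3]=[S+:1]/[O-:5])cc1.C[C:2]#[CH:7]>>C[C:2]1=[CH:7][C@H:3](c2ccc(Cl)cc2)[S:1][O:5]1`

Read from left to right, both reactions drawn here are of one class: each is a 1,3-dipolar cycloaddition of a sulfine (a thiocarbonyl oxide) to an alkyne.

The isopropyl member and the 4-chlorophenyl member share the same alkyne and the same reacting core. The alkyne is propyne: C7 is its terminal carbon with one hydrogen, and C2 carries the methyl group. The other molecule in each case is a sulfine, a chain of three atoms, C3, S1 and O5, with a double bond from C3 to S1, a formal plus charge on S1 and a formal minus charge on O5. Two bonds form in both reactions: C3-C7 and O5-C2. The C3-S1 double bond drops to a single bond, and the C7-C2 triple bond drops to a double bond. No atom leaves either molecule. The one group that is changed sits directly on C3, an atom that gains a bond: in the isopropyl member it is an isopropyl group, joined through its central carbon, and in the 4-chlorophenyl member it is a benzene ring with a chlorine opposite the point of attachment. C3 keeps its hydrogen. Each product is a ring of five atoms, running C3, S1, O5, C2, C7 and back to C3.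

All barriers here are electronic energies from one level, B3LYP-D3(BJ)/def2-SVP; a barrier means, for both members, the height above the separated molecules; a gap is called only where it is larger than 1.0 kcal/mol; each structure is the one optimised in the gas phase, with the solvent model added by a single-point calculation.

For the isopropyl member the barrier in the gas phase is 10.7 kcal/mol, for the 4-chlorophenyl member it is 9.6 kcal/mol; the 4-chlorophenyl member's is the lower by 1.1 kcal/mol.

In a conductor-like polarizable continuum model of acetonitrile the calculation gives 13.6 kcal/mol for the isopropyl member and 13.0 kcal/mol for the 4-chlorophenyl member: the two lie 0.6 kcal/mol apart, too close to call.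

The isopropyl member's barrier moves by +2.9 kcal/mol from the gas phase to the conductor-like model of acetonitrile, the 4-chlorophenyl member's by +3.4 kcal/mol: the gap (the 4-chlorophenyl member's barrier less the isopropyl member's) goes from -1.1 kcal/mol to -0.6 kcal/mol and so moves by 0.5 kcal/mol.

With 562 pairs of 457 reactions of this class counted, by size, the median move is 3.0 kcal/mol for a barrier and 0.4 kcal/mol for a gap, and eight gaps of ten move by 1.0 kcal/mol or less; 276 of the pairs have a gap that is called in the gas phase: in the conductor-like model of acetonitrile the order is kept in 221 of these, turned round in 1 and too close to call in 54; the count takes in this pair too.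

With a further pair of the class in view, the gap in the conductor-like model of acetonitrile is usually found within 1.0 kcal/mol of the gap in the gas phase; a barrier by itself moves by 3.0 kcal/mol in the median, at least twice as far as a gap (0.4 kcal/mol); what is counted is what the change of medium does to a pair's gap, not the error of the continuum model.

For this pair the gap's move is 0.5 kcal/mol: within the 1.0 kcal/mol that covers eight cases of ten; the order of the two is called in the gas phase and too close to call in the conductor-like model of acetonitrile.

How often such an estimate holds was counted on some computed cases of the class; for further cases it may hold less often.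

The def2-SVP basis is too small for the bonds of oxidised sulfur. On the same geometries the more reliable ωB97M-V/def2-TZVP gives gas-phase barriers of 20.9 kcal/mol for the isopropyl member and 18.3 kcal/mol for the 4-chlorophenyl member. In acetonitrile, by the same solvent shifts as above, they become 23.8 kcal/mol for the isopropyl member and 21.7 kcal/mol for the 4-chlorophenyl member, so there the 4-chlorophenyl member has the lower barrier.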